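Here is the drawing: `c1cccc(c1)C(N(C(=O)[CH2:1][Cl:8])C[C@H]1CCCO1)=C.COC(C[S-:3])=O>>c1(ccccc1)C(=C)N(C(=O)[CH2:1][S:3]CC(OC)=O)C[C@@H]1OCCC1.[Cl-:8]`. The forecaster thought first of S3 attacking C1 from the rear. It reasoned that the empty orbital of the carbonyl group next to C1 would mix with the breaking bond. That mixing should stabilise the transition state. The forecaster judged an amide a weaker activator than a ketone. It reasoned that nitrogen donation would dampen the carbonyl. The forecaster thought the soft thiolate would be a good nucleophile. It assumed the ester group would weaken it slightly. The forecaster reasoned that the anion would be bound to the substrate before reaction. It argued that the anion would have to give up some of that binding to reach the rear of C1. The forecaster concluded that a real barrier would remain. It expected C1-Cl8 to be stretched at the transition state, and it expected C1-S3 to be long there.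

What happens here is a displacement of chloride from a chloroacetamide by a thiolate.

I read the drawing for myself. C1 is a methylene carbon between the amide carbonyl and Cl8. S3 carries the negative charge and sits on a methylene carbon joined to the ester group. The amide nitrogen bears an alkene carbon with a phenyl ring. It also bears a methylene group linked to a five-membered ring with one oxygen. None of those atoms has a changing bond. I commit to the list: C1-S3 forms and C1-Cl8 breaks.

Now I turn to the calculation. Both geometries and energies stem from a neural network potential, OrbMol v2. The zero is the partners' complex, in gas-phase electronic energy, save where noted.

The height comes first. I get a barrier that comes to 10.1 kcal/mol. The blind guess of 9.0 kcal/mol for the barrier lies 1.1 kcal/mol under the calculated value. One initial conformer stands behind the barrier.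

Next, charge. GFN2-xTB supplied both the charges and the Wiberg bond orders. I look at the nucleophile. The thioglycolate thiolate has given up charge at the saddle point. I look at the other partner. The substrate has taken up charge at the transition state.

Now the two bonds. I write down a C1-S3 bond order of 0.37 at the saddle point beside a C1-Cl8 bond order of 0.50.

I move on to distances, with the breaking bond. I note C1-Cl8 measuring 1.81 Å in the path's first minimum. Against that I set C1-Cl8 at 2.21 Å in the transition state. The forecast of 2.26 Å for C1-Cl8 is 0.05 Å longer than the calculated value.

The new bond remains. I note C1-S3 at 1.81 Å at the product end. Opposite it stands C1-S3 at 2.50 Å at the saddle point. The forecast of 2.52 Å for C1-S3 is 0.02 Å longer than the calculated value. The potential was built to copy ωB97M-V/def2-TZVPD.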